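The question: for the reaction `ClC[C:5](CCl)=[O+:1][O-:8].FC(F)C[OH:6]>>FC(F)C[O:6][C:5](CCl)(CCl)[O:1][OH:8]`, which bonds change, how high is the barrier, and where along the path does the transition state lie?

Start with the structures. C5, the central carbon of `[O-:8][O+:1]=[C:5](CCl)CCl`, carries two chloromethyl groups and is double-bonded to O1. O1 bears a positive formal charge and is joined to O8, which bears a negative formal charge, so C5, O1 and O8 form a chain that ends in a charged oxygen. Each chlorine atom lies two bonds from C5. In the alcohol `[OH:6]CC(F)F`, O6 carries H6 and a methylene group, and the carbon next to that methylene bears two fluorine atoms. Each fluorine atom lies three bonds from O6.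

The step drawn here, read from left to right, is an addition of the O-H bond of a single water or alcohol molecule across a carbonyl oxide, computed in the gas phase.

The drawn product `[OH:8][O:1][C:5](CCl)(CCl)[O:6]CC(F)F` tells which bonds must change. C5-O6 forms, O8-H6 forms and O6-H6 breaks, and C5-O1 drops to a single bond. C5 then carries four single bonds: to O6, to O1 and to the two chloromethyl carbons. H6 has moved from O6 to O8, and O1 stays joined to O8.

Two conventions come in here. The bond orders are of Wiberg's kind, in the IAO basis. Unless something else is named, barriers are counted from the complex of the two partners and given in electronic energy, in the gas phase, at B3LYP-D3(BJ)/def2-SVP.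

On the path, the bonds to watch are C5-O6, O8-H6 and O6-H6. Once 25% of the stretch of the path in which the bonds change lies behind, the electronic energy at B3LYP-D3(BJ)/def2-SVP in the gas phase has come to 7.9 kcal/mol above the complex of the two partners; C5-O6 measures 2.11 Å (bond order 0.23), O8-H6 measures 1.49 Å (0.25), O6-H6 measures 1.05 Å (0.64).

How high is the barrier? The calculation gives a barrier of 8.2 kcal/mol above the complex of the two partners, in electronic energy at B3LYP-D3(BJ)/def2-SVP in the gas phase. Beside it stands a barrier of 9.2 kcal/mol above the complex of the two partners, in electronic energy at ωB97M-V/def2-TZVP//B3LYP-D3(BJ)/def2-SVP in the gas phase.

Where does the transition state lie? The transition state comes at 32% of the stretch of the path in which the bonds change. The three forming and breaking bonds have made 29% of their change in bond order at the transition state, on average: by that measure (under 40% early, over 60% late) it is early; where it lies on the way, in per cent of the stretch, is another measure.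

The path runs in one stage. Do the bonds change together or one after the other? Along the path O8-H6 and O6-H6 change together. At the transition state, O8-H6 and O6-H6 are about equally far along. O8-H6 reaches half of its change at 38% of the stretch of the path in which the bonds change, O6-H6 reaches half of its change at 38% of that stretch, and C5-O6 reaches half of its change at 41% of that stretch.

Beyond the transition state, H6 and O8 are the atoms to look at. Once 51% of the stretch of the path in which the bonds change lies behind, the electronic energy at B3LYP-D3(BJ)/def2-SVP in the gas phase has come to 0.8 kcal/mol below the complex of the two partners; C5-O6 measures 1.88 Å (bond order 0.59), O8-H6 measures 1.02 Å (0.67), O6-H6 measures 1.51 Å (0.20). From the point at 51% of that stretch the energy has 27.9 kcal/mol yet to fall to the minimum at the product end of the path. The calculation finds a reaction energy that comes to -28.7 kcal/mol between the minima at the two ends of the path, in electronic energy at B3LYP-D3(BJ)/def2-SVP in the gas phase.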